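Look at the step on the board with me: `CC[S:5]C.CC(C)[C:3](=[O:2])[O:1][OH:4]>>CC[S@:5](C)=[O:4].CC(C)[C:3]([OH:2])=[O:1]`. The forecaster's first thought was that S5 should be the attacking atom, its soft lone pair going for O4. The step drawn here, read from left to right, is an oxidation of a sulfide or thiophene at sulfur by a peracid.

What must change? S5-O4 and H4-O2 form, while O4-H4 and O4-O1 break. You can read that straight off the drawing: O4 leaves O1 and goes to sulfur, H4 leaves O4 and goes to O2, and C3 keeps both O1 and O2 as the carbon of a carboxylic acid.

The forecaster reasoned that O4-O1 would lengthen as S5 came in. It reasoned that H4 would shift to O2 in the same event, so that the fragment would leave as a neutral acid. The forecaster pictured a cyclic process with the motion of the heavy atoms in front and the proton shift following behind.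

What about the saddle point? S5-O4 should be on its way there and still stretched beyond its final length. H4 should have hardly moved and should stay close to O4. The forecaster weighed the heavy-atom progress against the lagging proton and judged the transition state central.

And the height of the climb? The isopropyl group on C3 should weaken the peroxide a little as an electrophile, which would raise the barrier; the two alkyl groups on sulfur should make S5 a good nucleophile and lower it. The forecaster weighed these two effects and guessed a figure for the barrier above the complex.

Now you turn to the calculation. Partner A is `CC[S:5]C`, which bears S5, and partner B is `CC(C)[C:3](=[O:2])[O:1][OH:4]`, which bears O1, O2, C3, O4 and H4. Before any energy, the ground rules: unless something else is named, an energy here is a free energy (low modes after Grimme, 1 M) at ωB97M-V/def2-TZVP on geometries from B3LYP-D3(BJ)/def2-SVP in the gas phase, and a barrier is counted from the complex of the two partners.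

How high is the climb? The figure to start with is a barrier in electronic energy above the separated molecules at B3LYP-D3(BJ)/def2-SVP in the gas phase that comes to 3.7 kcal/mol. The barrier in question is a barrier in free energy (low modes after Grimme, 1 M) above the complex of the two partners at ωB97M-V/def2-TZVP//B3LYP-D3(BJ)/def2-SVP in the gas phase that comes to 20.6 kcal/mol. The blind forecast of 16.0 kcal/mol for the barrier in free energy (low modes after Grimme, 1 M) above the complex of the two partners at ωB97M-V/def2-TZVP//B3LYP-D3(BJ)/def2-SVP in the gas phase came out 4.6 kcal/mol too low.

What does each molecule pay to reach the saddle point? The electronic distortion energy of partner B at B3LYP-D3(BJ)/def2-SVP in the gas phase, 25.0 kcal/mol, is larger than that of partner A, 0.7 kcal/mol. Against that stands an electronic interaction energy of -21.9 kcal/mol between the two distorted partners at the transition state at B3LYP-D3(BJ)/def2-SVP in the gas phase. Across the whole step you get a -50.9 kcal/mol reaction energy in free energy (low modes after Grimme, 1 M) between the minima at the two ends of the path at ωB97M-V/def2-TZVP//B3LYP-D3(BJ)/def2-SVP in the gas phase.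

Now the geometry of the saddle point, which has a single imaginary frequency of 302i cm-1. Which motions make up that mode? S5-O4 makes up 52% of the stretching of the four forming and breaking bonds in the imaginary mode, and O4-O1 makes up 45% of the stretching of the four forming and breaking bonds in the imaginary mode.

Then the bonds, one by one. Take the new bond to sulfur. The oxygen on sulfur finishes with an S5-O4 distance of 1.54 Å at the product end of the path. The optimised transition state has an S5-O4 distance of 2.16 Å at the transition state. The forecast of 2.05 Å for S5-O4 came out 0.11 Å too short, which counts as a hit.

On to the proton. You start from an O4-H4 distance of 1.00 Å at the reactant end of the path. The saddle-point geometry holds an O4-H4 distance of 1.00 Å at the transition state. The forecast of 1.02 Å for O4-H4 came out 0.02 Å too long, which counts as a hit.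

And the other two bonds? The contact to the receiving oxygen is an H4-O2 distance of 1.68 Å. The peroxide bond starts out with an O4-O1 distance of 1.43 Å at the reactant end of the path, and the saddle point has an O4-O1 distance of 1.83 Å at the transition state.

Which way does the charge run? Charges are IAO charges and bond orders are Wiberg bond orders in the IAO basis, at B3LYP-D3(BJ)/def2-SVP. The gap from the HOMO of partner A to the LUMO of partner B at B3LYP-D3(BJ)/def2-SVP, 5.5 eV, is smaller than the gap from the HOMO of partner B to the LUMO of partner A at B3LYP-D3(BJ)/def2-SVP, 9.1 eV. Next, partner A has given up 0.44 e of charge at the transition state. On sulfur you have S5 with a charge of 0.12 e at the reactant end of the path beside S5 with a charge of 0.41 e at the transition state. For O1 the pair is O1 with a charge of -0.18 e at the reactant end of the path and O1 with a charge of -0.35 e at the transition state.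

How far has each bond come? The computed values include an S5-O4 bond order of 0.44, an O4-O1 bond order of 0.50 and an O4-H4 bond order of 0.73. In terms of progress, S5-O4 stands at 36% of its change in bond order, and O4-O1 stands at 48% of its change in bond order. Turning to the proton's two bonds, H4-O2 stands at 20% of its change in bond order, and O4-H4 stands at 4% of its change in bond order. Along the path the bonds change in one stage, and along the path O4-H4 lags behind S5-O4. The four forming and breaking bonds have made 27% of their change in bond order on average at the transition state. The blind forecast that the transition state would be central does not hold: this is an early transition state.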